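`c1(N(CCNc2c3ccc(Cl)cc3ncc2)Cc2occc2)n[c:5](nc(C)c1)[Cl:4].C([NH2:9])CC`

We have two bonds on the board today, C5-N9 and C5-Cl4, so let us write the step out in full: `c1(N(CCNc2c3ccc(Cl)cc3ncc2)Cc2occc2)n[c:5](nc(C)c1)[Cl:4].C([NH2:9])CC>>C(CNc1c2ccc(cc2ncc1)Cl)N(c1cc(n[c:5]([NH2+:9]CCC)n1)C)Cc1occc1.[Cl-:4]`. C5-N9 forms, a new bond between the nitrogen of the propylamine and a ring carbon of the substrate, and C5-Cl4 breaks. In the substrate, C5 lies between two ring nitrogens and bears Cl4. In the propylamine, N9 carries two hydrogens. In the product, N9 keeps both hydrogens and bears a formal positive charge, and Cl4 stands apart as chloride. The other chlorine of the substrate carries no label and keeps its bond on both sides.

In kind, the step is an attack by a neutral amine on a heteroaryl carbon that bears chlorine.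

How high is the barrier of this step? Does one saddle point carry one number, or several? What do we see when we change the kind of energy, and what do we see when we move the zero of the count?

For all that follows, the zero is the separated molecules, with gas-phase electronic energy, except where stated. A neural network potential named OrbMol v2 provided both geometries and energies.

For the step on our board, the calculation finds an 11.4 kcal/mol barrier in electronic energy above the separate molecules. The path started from one starting conformer.

Now let us change the kind of energy and go to free energy, with its treatment of low modes. In the treatment after Grimme, the entropy of each vibration lies between that of a harmonic oscillator and that of a free rotor, the softer vibrations lying closer to the rotor, while zero-point energy and enthalpy stay harmonic. On that footing, on the scale of free energy (low modes after Grimme, 298 K, 1 atm), the barrier from the separate molecules is 15.1 kcal/mol above its value in electronic energy. The same saddle point now carries a 26.5 kcal/mol barrier in free energy above the isolated molecules.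

Next, where do we put the zero? We have two partners on the board, and that gives us a choice to look at. From the complex of both partners the electronic barrier is 10.8 kcal/mol higher than from the separate molecules. For our saddle point, that makes a 22.2 kcal/mol barrier in electronic energy above the two partners' complex. Free energy on the same footing gives a 23.5 kcal/mol barrier in free energy above the complex of the two partners.

Where does the step lead? The step has a reaction energy that comes to -9.7 kcal/mol in electronic energy from the first minimum to the last, where the products lie together as an ion pair (counted from the reactants' complex, not from the isolated molecules). The potential was built to copy ωB97M-V with def2-TZVPD. To match DFT on similar steps, the energy of the saddle point was lowered by three tenths of a kcal/mol.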